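Two neighbouring carbons of the diol `C=[CH:2][C@H:1](O)[C:7](C)(C)[OH:9]` carry the reacting groups: C7 bears two methyl groups, the hydroxyl oxygen O9 and no hydrogen, while C1 bears one hydrogen, a second hydroxyl group and a vinyl group, whose inner carbon C2 is double-bonded to a methylene end. The reaction as drawn is `C=[CH:2][C@H:1](O)[C:7](C)(C)[OH:9]>>C[C:7](C)=[CH:1]O.C=[CH:2][OH:9]`. The class of this step gathers steps that start from one molecule, drawn from two public data sets and recomputed alike, in each of which, as here, a carbon-oxygen bond forms, a carbon-carbon bond breaks, a carbon-oxygen bond breaks and a carbon-carbon single bond becomes a double bond. The sorting looks at the changing bonds and at which of them share an atom, at nothing beyond in the molecule; the members hold up to 10 non-hydrogen atoms. One molecule enters and two leave, both of them enols, and the six carbons of the diol divide into four in `C[C:7](C)=[CH:1]O` and two in `C=[CH:2][OH:9]`. O9 is the one of the two oxygens among the reacting atoms. At the saddle point C1, C2, O9 and C7 form a ring of four atoms. C7-O9 breaks and C2-O9 forms, leaving O9 and its hydrogen on C2. C1-C2 breaks and C7-C1 rises to a double bond, leaving C1 with its hydroxyl group and hydrogen, and C7 with its two methyl groups. The drawing marks C1 as the one stereocentre of the diol; as a doubly bonded carbon in the enol it carries no such mark. Electronic energies in the gas phase, barriers from the minimum at the reactant end of the path; both levels on geometries from B3LYP-D3(BJ)/def2-SVP. At B3LYP/def2-SVP this step's barrier is 73.3 kcal/mol, at B3LYP-D3(BJ)/def2-SVP 73.1 kcal/mol: a move by -0.2 kcal/mol. The 343 steps of its class computed alike show -0.1 kcal/mol in the median for that change, eight of ten between -0.8 kcal/mol and +0.4 kcal/mol: this step lies inside that span. In the median the class hardly moves, by -0.1 kcal/mol: what matters is the allowance; take the barrier at B3LYP/def2-SVP of a next step computed alike and add the median of its class; the barrier at B3LYP-D3(BJ)/def2-SVP should lie within 0.7 kcal/mol of that: of the steps counted, eight of ten or more bear that out. For this step the sum of 73.3 kcal/mol and the median is 73.2 kcal/mol; the barrier at B3LYP-D3(BJ)/def2-SVP is 73.1 kcal/mol, 0.1 kcal/mol away, within the allowance; without the median the distance is 0.2 kcal/mol. This step belongs to the 343 steps counted.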